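In the reaction `[N-:8]=[N+:4]=[O:2].COC(=O)[C:6](NC(C)=O)=[CH2:1]>>COC(=O)[C@:6]1(NC(C)=O)[O:2][N:4]=[N:8][CH2:1]1`, the alkene carbon C6 carries two groups, a methyl ester bound through its carbonyl carbon and an acetylamino group bound through its nitrogen, while the other alkene carbon, C1, is a methylene end with two hydrogens and no further group. The step drawn here, read from left to right, is a 1,3-dipolar cycloaddition of nitrous oxide to an alkene. Nitrous oxide, `[N-:8]=[N+:4]=[O:2]`, is a chain of three atoms, O2, N4 and N8, with N4 in the middle. N4 bears the formal positive charge and N8 the formal negative charge, O2 is drawn uncharged, and each end atom has a double bond to N4. Neither end atom carries a hydrogen or any other substituent. The alkene `[CH2:1]=[C:6](NC(C)=O)C(=O)OC` offers the double bond C6-C1, and its two carbons differ: C6 has no hydrogen, and C1 has two. The ester carbonyl carbon and the amide nitrogen sit directly on C6, and the amide nitrogen also holds a hydrogen and an acetyl group; none of these atoms appears among the bonds that change. The ends of the chain pair with the alkene carbons in a definite way: O2-C6 forms as a new bond, and N8-C1 forms as a new bond. O2-N4 drops to a single bond, and C6-C1 drops to a single bond. No bond breaks as drawn. The product `COC(=O)[C@@:6]1(NC(C)=O)[CH2:1][N:8]=[N:4][O:2]1` holds a new five-membered ring, closed through C6, O2, N4, N8 and C1, with a double bond between the two nitrogens and no formal charges. C6 now bears O2, C1, the ester and the acetylamino group, four different substituents, and is drawn with one configuration. The geometries come from B3LYP-D3(BJ)/def2-SVP; the barriers, electronic energies in the gas phase, count from the separated molecules. -5.3 kcal/mol: by so much this step's barrier moves from B3LYP/def2-SVP, 26.5 kcal/mol, to B3LYP-D3(BJ)/def2-SVP, 21.2 kcal/mol. For that change the class's median is -5.7 kcal/mol over 75 steps computed alike; eight of ten lie between -6.5 kcal/mol and -4.7 kcal/mol; this step lies inside that span. What to allow for on a next step of this class computed alike: 1.0 kcal/mol around the barrier at B3LYP/def2-SVP with the class's median added, as in eight of ten or more of these steps. On this step itself 26.5 kcal/mol with the median added gives 20.8 kcal/mol, 0.4 kcal/mol from the 21.2 kcal/mol at B3LYP-D3(BJ)/def2-SVP: within that allowance; without the median added the miss is 5.3 kcal/mol; this step is one of the 75 steps counted.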